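`C[N:9]([CH:1]=[O:5])[SiH:2](C)C`

Si2-O5 has to form and Si2-N9 has to break in `C[N:9]([CH:1]=[O:5])[SiH:2](C)C>>C/[N:9]=[CH:1]/[O:5][SiH:2](C)C`. The step drawn here, read from left to right, is a 1,3-shift of a silyl group from nitrogen to oxygen. The molecule on the left is a formamide. Its nitrogen, N9, is a tertiary amide nitrogen with three partners: a methyl group, the formyl carbon C1 and the silicon Si2. C1 carries one hydrogen and a double bond to the oxygen O5. Si2 carries two methyl groups and one hydrogen, and N9 is its fourth partner. The molecule on the right is a silyl imidate, an isomer of the formamide. Here N9 has two partners, its methyl group and C1, and O5 stands between C1 and Si2. N9-C1 rises to a double bond, and C1-O5 drops to a single bond. Neither side carries a formal charge. By reaction energy is meant the difference between the reactant and the product, each at its lowest located minimum; the two levels differ in how the energy is computed, not in the structures: the geometries are those of B3LYP-D3(BJ)/def2-SVP; all energies are electronic energies in the gas phase. For this step the calculation gives a reaction energy of 1.6 kcal/mol at M06-2X/def2-TZVP and of 2.5 kcal/mol at ωB97M-V/def2-TZVP; the shift is +0.9 kcal/mol. Within the class, over 198 counted steps, the shift has a median of +0.9 kcal/mol, eight of ten from +0.5 kcal/mol to +1.4 kcal/mol; this step is among those counted and lies inside that span. Given a further step of the class, add 0.9 kcal/mol to its reaction energy at M06-2X/def2-TZVP to estimate the one at ωB97M-V/def2-TZVP, usually to within 0.5 kcal/mol, as far as that span reaches from the median; what the margin covers is the shift's spread among the counted steps, not the error of either level. Worked on this step, 1.6 kcal/mol plus 0.9 kcal/mol makes 2.5 kcal/mol: the value at ωB97M-V/def2-TZVP, to the tenth.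

How often such an estimate holds was counted on some computed cases of the class; for further cases it may hold less often.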